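For the reaction `CS[C:8]1(SC)[N:6]=[N:5][C:2](C)(C)[O:7]1>>CS[C:8](SC)=[O+:7][C-:2](C)C.[N:6]#[N:5]`, how high is the barrier, and what does the transition state look like?

The forecaster reasoned that the two breaking bonds were not equivalent. The ring of the reactant has five atoms. C8 carries two methylthio groups, C2 carries two methyl groups, O7 links these two carbons, and N6 and N5 share a double bond. Neither ring carbon bears a hydrogen. The bonds that break are C8-N6 and N5-C2. The two nitrogens leave as dinitrogen, and C8, O7 and C2 stay connected in the product. As drawn, the product has the formal positive charge on O7 and the formal negative charge on C2.

Sulfur lone pairs should stabilise a developing positive charge on C8, so the forecaster expected C8-N6 to break ahead of N5-C2. The forecaster reasoned that C8 would become the electron-poor end and that N6 would depart with its electron pair. The two methyl groups on C2 should give only weak stabilisation to either charge, and the forecaster expected N5-C2 to lag. At the saddle point, C8-N6 should be stretched well past bonding distance, while N5-C2 should be only slightly stretched. Dinitrogen should be a very good leaving group, and both carbon ends should have some stabilisation. The forecaster judged that these two features would ease the barrier. The forecaster reasoned that the release of dinitrogen would still be to come at the saddle point, and it expected that point to lie midway along the path.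

As drawn, from left to right, this step is a loss of dinitrogen from a 2,5-dihydro-1,3,4-oxadiazole to a short-lived carbonyl ylide.

The calculation comes next, beginning with the geometry of the transition state. The saddle point of this path has a single imaginary frequency of 211i cm-1.

Take the bond on the sulfur-bearing side. The optimised structures give C8-N6 measuring 1.49 Å at the reactant end of the path, and then C8-N6 measuring 2.18 Å at the transition state. The forecast of 2.20 Å for C8-N6 was 0.02 Å too long, which counts as a hit.

The bond on the side of the two methyl groups comes next. In the calculation it has N5-C2 measuring 1.48 Å at the reactant end of the path, and then N5-C2 measuring 2.06 Å at the transition state. The forecast of 1.70 Å for N5-C2 was 0.36 Å too short.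

By bond order is meant the Wiberg bond order in the IAO basis, by charge the IAO charge, at B3LYP-D3(BJ)/def2-SVP. How far have the bonds come on the way to the products? The bond order of C8-N6 at the transition state, 0.33, and that of N5-C2, 0.37, are about the same. Two of the bonds that remain in place show an N6-N5 bond order of 2.54 at the transition state and a C2-O7 bond order of 1.12. C8-N6 has covered 66% of the way to its product bond order, and N5-C2 has covered 63% of the way to its product bond order. On average the two breaking bonds stand at 65% of their change in bond order, with a synchronicity of 0.97 at the transition state. In the motion across the saddle point, of the stretching of the two breaking bonds in the imaginary mode, C8-N6 makes up 48%, and of the stretching of the two breaking bonds in the imaginary mode, N5-C2 makes up 52%. C8-N6 and N5-C2 are about equally far along at the transition state. The blind forecast that the transition state would be central does not hold: the saddle point is late.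

A full answer needs the height of the path as well. Energies are given in electronic energy at ωB97M-V/def2-TZVP//B3LYP-D3(BJ)/def2-SVP in the gas phase, unless something else is named, and a barrier is counted from the minimum at the reactant end of the path. The step as drawn comes with a reaction energy in electronic energy between the minima at the two ends of the path at ωB97M-V/def2-TZVP//B3LYP-D3(BJ)/def2-SVP in the gas phase that comes to 27.0 kcal/mol. The climb to the saddle point comes out as a 33.6 kcal/mol barrier in electronic energy above the minimum at the reactant end of the path at ωB97M-V/def2-TZVP//B3LYP-D3(BJ)/def2-SVP in the gas phase. The blind forecast of 27.0 kcal/mol for the barrier in electronic energy above the minimum at the reactant end of the path at ωB97M-V/def2-TZVP//B3LYP-D3(BJ)/def2-SVP in the gas phase was 6.6 kcal/mol too low.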